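Take nothing on trust, and start with what the drawing shows: `C[C:2](C)=[N+:3]=[N-:5].COC[CH:7]=[C:4](C)C>>COC[CH:7]1[C:2](C)(C)[N:3]=[N:5][C:4]1(C)C`. In the diazo compound `C[C:2](C)=[N+:3]=[N-:5]`, C2 carries two methyl groups and is bonded to N3, which in turn is bonded to the terminal nitrogen N5. As drawn, N3 bears a formal positive charge and N5 a formal negative one. In the alkene `COC[CH:7]=[C:4](C)C`, C4 also carries two methyl groups, while C7 carries one hydrogen and a methoxymethyl group. One methylene group separates the ether oxygen from C7.

Now compare the two sides of the drawing. C2-C7 forms, and N5-C4 forms. C2 thus ends up on the carbon with the hydrogen, and N5 on the carbon with two methyl groups. C2-N3 drops to a single bond, and C7-C4 drops to a single bond. The product as drawn holds a five-membered ring of three carbon atoms and two neighbouring nitrogen atoms, and every atom in it is formally neutral.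

As drawn, from left to right, this step is a 1,3-dipolar cycloaddition of a diazo compound to an alkene.

The drawing settles the connections. Energy and timing are matters for the calculation. What follows is electronic energy at B3LYP-D3(BJ)/def2-SVP in the gas phase, with each barrier counted from the complex of the two partners, wherever nothing else is named. The charges are IAO charges and the bond orders are of Wiberg's kind, in the IAO basis.

Begin with the pairs of atoms that have to end up bonded. What do C2 and C7, and N5 and C4, measure at the first point worth checking? Once 23% of the stretch of the path in which the bonds change lies behind, the electronic energy at B3LYP-D3(BJ)/def2-SVP in the gas phase has come to 15.6 kcal/mol above the complex of the two partners; C2-C7 measures 2.47 Å (bond order 0.16), N5-C4 measures 2.40 Å (0.15).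

The saddle point is the next thing to pin down. Where does it lie? The transition state comes at 37% of the stretch of the path in which the bonds change. And how high does it stand? The calculation gives a barrier that comes to 17.9 kcal/mol in electronic energy above the complex of the two partners at B3LYP-D3(BJ)/def2-SVP in the gas phase. Next to it stands a barrier that comes to 19.1 kcal/mol in electronic energy above the complex of the two partners at ωB97M-V/def2-TZVP//B3LYP-D3(BJ)/def2-SVP in the gas phase.

How far have the two forming bonds come at that saddle point? Early or late is judged here by the bond orders: on average the two forming bonds have come 31% of their way at the transition state (early under 40%, late over 60%), which makes it early; the place on the way, in per cent of the stretch, is a second measure. Is C2-C7 ahead of N5-C4 there, or the reverse? C2-C7 and N5-C4 are about equally far along at the transition state.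

One moment on the path proves little, so look at the whole stretch. Do C2-C7 and N5-C4 change together, or one after the other? Along the path C2-C7 and N5-C4 change together. And where does each of them pass the middle of its change? C2-C7 reaches half of its change at 48% of the stretch of the path in which the bonds change, and N5-C4 reaches half of its change at 53% of that stretch. The path has a single stage.

What do C2-C7 and N5-C4 measure at the last point of the stretch? Once 100% of the stretch of the path in which the bonds change lies behind, the electronic energy at B3LYP-D3(BJ)/def2-SVP in the gas phase has come to 20.6 kcal/mol below the complex of the two partners; C2-C7 measures 1.63 Å (bond order 0.93), N5-C4 measures 1.63 Å (0.88). The path goes on beyond the point at 100% of that stretch: the energy there is still 7.5 kcal/mol above the minimum at the product end of the path. For this step the calculation arrives at a reaction energy that comes to -28.1 kcal/mol in electronic energy between the minima at the two ends of the path at B3LYP-D3(BJ)/def2-SVP in the gas phase. On the same geometries the more reliable ωB97M-V/def2-TZVP gives this step a reaction energy of -38.5 kcal/mol.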